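The fluoro member: `O=[C:6]=[C:7](F)F.CO[C:2]#[CH:1]>>CO[C:2]1=[CH:1][C:7](F)(F)[C:6]1=O`. The cyanomethyl member: `N#CC[C:7](CC#N)=[C:6]=O.CO[C:2]#[CH:1]>>CO[C:2]1=[CH:1][C:7](CC#N)(CC#N)[C:6]1=O`. Each of the two reactions drawn here, read from left to right, is a [2+2] cycloaddition of a ketene with an alkyne to a cyclobutenone.

The single change between the two structures lies on C7, which carries two fluorine atoms in the fluoro member and two cyanomethyl groups in the cyanomethyl member. In each ketene, C7 is doubly bonded to C6, and C6 is in turn doubly bonded to the oxygen atom. The partner in both reactions is methoxyacetylene, `[CH:1]#[C:2]OC`, a terminal alkyne in which C2 bears the methoxy group and C1 bears a hydrogen atom. In both members, two new bonds form, C7-C1 and C6-C2, and no bond breaks. C7-C6 drops to a single bond, and C2-C1, triple in the alkyne, is a double bond in the product. C7 gains a bond to C1, so the varied groups stand directly on an atom that gains a bond. In the cyanomethyl member, a methylene carbon separates C7 from each cyano group. Each product is a cyclobutenone, with a four-membered carbon ring. In that ring, the methoxy group stays on C2, C6 is the ketone carbon, and C7 keeps its two groups.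

Two barriers that lie 1.0 kcal/mol or less apart count as too close to call; the kind of energy and the medium stay the same throughout: electronic energy, in the gas phase; either member's barrier starts from the separated molecules; the geometries come from B3LYP-D3(BJ)/def2-SVP for both levels. For the fluoro member the barrier at B3LYP-D3(BJ)/def2-SVP is 2.8 kcal/mol, for the cyanomethyl member it is 15.1 kcal/mol; between the two lies a gap of 12.3 kcal/mol, the fluoro member being the lower. At B3LYP-D3(BJ)/def2-TZVP the barrier is 5.0 kcal/mol for the fluoro member and 18.4 kcal/mol for the cyanomethyl member: the two lie 13.4 kcal/mol apart, and the fluoro member has the lower barrier. The barriers move by +2.2 kcal/mol for the fluoro member and by +3.3 kcal/mol for the cyanomethyl member between B3LYP-D3(BJ)/def2-SVP and B3LYP-D3(BJ)/def2-TZVP; the gap between the two, counted as the cyanomethyl member's barrier less the fluoro member's, changes from +12.3 kcal/mol to +13.4 kcal/mol, by 1.1 kcal/mol. For the 66 pairs counted in this class, which 59 reactions make up, the median size of a barrier's move is 2.9 kcal/mol, that of a gap's move 0.9 kcal/mol; 1.4 kcal/mol or less is the move of eight gaps in ten; where the gap is called at B3LYP-D3(BJ)/def2-SVP, in 57 pairs, the order holds at B3LYP-D3(BJ)/def2-TZVP in 53, turns in none and is too close to call in 4; this pair is one of those counted. As for a further pair of this class, the gap at B3LYP-D3(BJ)/def2-SVP carries over to B3LYP-D3(BJ)/def2-TZVP as it is, within 1.4 kcal/mol in eight cases of ten; a single barrier is another matter: its median move, 2.9 kcal/mol, is at least twice the gap's, 0.9 kcal/mol; these numbers are on the change of level alone, not on how true either level is. Here the gap moves by 1.1 kcal/mol, which is within the allowance of 1.4 kcal/mol; the pair's order holds: the fluoro member has the lower barrier at B3LYP-D3(BJ)/def2-SVP and at B3LYP-D3(BJ)/def2-TZVP.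

How often such an estimate holds was counted on some computed cases of the class; for further cases it may hold less often.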